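I start with what is drawn. The first molecule, `[cH:4]1[cH:7][cH:2]o[cH:5]1`, is a five-membered ring of one oxygen and four carbons, and each carbon bears one hydrogen. The oxygen is bonded to C2 and to C5. C7 sits next to C2, C4 sits next to C5, and C7 and C4 are bonded to each other. The second molecule, `[S:6]=[C:9]1CCCC1`, is a five-membered carbon ring with a sulfur attached to one ring carbon by a double bond. That carbon is C9 and that sulfur is S6. C9 has two methylene groups of its ring beside it and carries no hydrogen.

Now I write the step down: `o1[cH:2][cH:7][cH:4][cH:5]1.C1CC[C:9](=[S:6])C1>>C1CC[C:9]2(C1)[C@@H:2]1O[C@@H:5]([CH:4]=[CH:7]1)[S:6]2`.

The step drawn here, read from left to right, is a hetero-Diels-Alder reaction of a diene with a thiocarbonyl compound.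

I read the changes off the two sides. Two bonds form, C2-C9 and C5-S6. C9-S6 drops to a single bond. C2-C7 and C4-C5 drop to single bonds. C7-C4 rises to a double bond. In the product, C2 and C5 are linked through the oxygen and also through C9 and S6.

That settles the bonds, and the energy is still open. How high is the climb to the saddle point? Can that one saddle point carry several barrier numbers? What happens to the number when I change the level of theory, and what happens when I add a solvent? Where does the step end?

I fix my reference before I quote anything: unless something else is named, barriers are counted from the separated molecules and given in electronic energy, in the gas phase, at ωB97M-V/def2-TZVP//B3LYP-D3(BJ)/def2-SVP.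

The climb comes out as a 15.9 kcal/mol barrier in electronic energy above the separated molecules at ωB97M-V/def2-TZVP//B3LYP-D3(BJ)/def2-SVP in the gas phase.

Next I hold the structures still and change only the method. Keeping the structures of the saddle point and of the minima on both sides as B3LYP-D3(BJ)/def2-SVP gave them, the barrier in electronic energy above the separated molecules in the gas phase is 12.4 kcal/mol at B3LYP-D3(BJ)/def2-SVP, 12.7 kcal/mol at M06-2X/6-31G(d), 17.4 kcal/mol at ωB97X-D/6-311+G(d,p) and 15.9 kcal/mol at ωB97M-V/def2-TZVP.

I measure two of these against the method that produced the geometries. In electronic energy in the gas phase, the change from B3LYP-D3(BJ)/def2-SVP to M06-2X/6-31G(d)//B3LYP-D3(BJ)/def2-SVP moves the barrier, counted from the separated molecules, by 0.3 kcal/mol: the two values count as about the same. I move on to the second comparison. In electronic energy in the gas phase, the change from B3LYP-D3(BJ)/def2-SVP to ωB97X-D/6-311+G(d,p)//B3LYP-D3(BJ)/def2-SVP raises the barrier, counted from the separated molecules, by 5.0 kcal/mol.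

The surroundings come last, and I take one continuum solvent to begin. Going from the gas phase to a conductor-like polarizable continuum model of toluene at B3LYP-D3(BJ)/def2-SVP, in electronic energy, moves the barrier, counted from the separated molecules, by 0.1 kcal/mol: the two values count as about the same. Then I change the solvent. Going from the gas phase to a conductor-like polarizable continuum model of acetonitrile at B3LYP-D3(BJ)/def2-SVP, in electronic energy, moves the barrier, counted from the separated molecules, by 0.1 kcal/mol: the two values count as about the same. Then I keep that solvent and change the continuum model. Going from the gas phase to the SMD (solvation model based on density) continuum model of acetonitrile at B3LYP-D3(BJ)/def2-SVP, in electronic energy, moves the barrier, counted from the separated molecules, by 0.7 kcal/mol: the two values count as about the same.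

That leaves the last question, the end of the path at `C1=C[C@H]2O[C@@H]1SC21CCCC1`.

The calculation gives a reaction energy that comes to 0.6 kcal/mol in electronic energy between the minima at the two ends of the path at B3LYP-D3(BJ)/def2-SVP in the gas phase.

The step ends with a reaction energy that comes to -5.3 kcal/mol in electronic energy between the minima at the two ends of the path at ωB97M-V/def2-TZVP//B3LYP-D3(BJ)/def2-SVP in the gas phase.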